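`N#C/[CH:5]=[CH:1]/[CH:9]=[CH2:7].CC(C)[CH:6]=[O:8]`

Notes to self on what "the barrier" means for this cycloaddition. The ring of reacting atoms runs C5, C1, C9, C7, C6, O8: six atoms, four from the diene `[CH2:7]=[CH:9]/[CH:1]=[CH:5]/C#N` and two from the aldehyde `CC(C)[CH:6]=[O:8]`. C7-C6 forms and C5-O8 forms. C9-C1 rises to a double bond, while C7-C9, C1-C5 and C6-O8 each drop to a single bond. The product is `CC(C)[C@H:6]1[CH2:7][CH:9]=[CH:1][C@@H:5](C#N)[O:8]1`, with the cyano group on C5 and the isopropyl group on C6. The transition state is the endo one.

One saddle point, then. How high is it, and how does the answer depend on what kind of energy I quote and which level I quote it at?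

Convention for these notes: unless something else is named, an energy here is an electronic energy at ωB97M-V/def2-TZVP on geometries from B3LYP-D3(BJ)/def2-SVP in the gas phase, and a barrier is counted from the separated molecules. On that footing the calculation gives a 28.7 kcal/mol barrier in electronic energy above the separated molecules at ωB97M-V/def2-TZVP//B3LYP-D3(BJ)/def2-SVP in the gas phase.

Now the kinds of energy, one after another. As for the vibrational ground state, going from electronic energy to electronic energy with zero-point energy at B3LYP-D3(BJ)/def2-SVP in the gas phase raises the barrier, counted from the separated molecules, by 2.1 kcal/mol. With that correction the step has a 30.8 kcal/mol barrier in electronic energy with zero-point energy above the separated molecules at ωB97M-V/def2-TZVP//B3LYP-D3(BJ)/def2-SVP in the gas phase. The thermal terms lead to a 29.7 kcal/mol barrier in enthalpy above the separated molecules at ωB97M-V/def2-TZVP//B3LYP-D3(BJ)/def2-SVP in the gas phase. Next in line stands a 44.4 kcal/mol barrier in free energy (harmonic, 1 atm) above the separated molecules at ωB97M-V/def2-TZVP//B3LYP-D3(BJ)/def2-SVP in the gas phase. Changing the standard state leaves a 42.5 kcal/mol barrier in free energy (harmonic, 1 M) above the separated molecules at ωB97M-V/def2-TZVP//B3LYP-D3(BJ)/def2-SVP in the gas phase.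

Reminder before the soft vibrations get their own handling. The entropy of every vibration is blended between the value of a harmonic oscillator and the value of a free rotor, leaning toward the rotor as the vibration gets softer, and nothing except the entropy is touched, so all other vibrational terms remain purely harmonic.

Treated that way, the computed value is a 44.9 kcal/mol barrier in free energy (low modes after Grimme, 1 atm) above the separated molecules at ωB97M-V/def2-TZVP//B3LYP-D3(BJ)/def2-SVP in the gas phase. The same treatment at the other standard state comes out as a 43.0 kcal/mol barrier in free energy (low modes after Grimme, 1 M) above the separated molecules at ωB97M-V/def2-TZVP//B3LYP-D3(BJ)/def2-SVP in the gas phase.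

What do other levels make of the same geometries? Side by side: keeping the structures of the saddle point and of the minima on both sides as B3LYP-D3(BJ)/def2-SVP gave them, the barrier in electronic energy above the separated molecules in the gas phase is 24.2 kcal/mol at B3LYP-D3(BJ)/def2-SVP, 27.8 kcal/mol at B3LYP-D3(BJ)/def2-TZVP, 28.8 kcal/mol at ωB97X-D/6-311+G(d,p), 30.0 kcal/mol at ωB97X-D/def2-TZVP and 28.7 kcal/mol at ωB97M-V/def2-TZVP. Against the geometry's own level, in electronic energy in the gas phase, the change from B3LYP-D3(BJ)/def2-SVP to B3LYP-D3(BJ)/def2-TZVP//B3LYP-D3(BJ)/def2-SVP raises the barrier, counted from the separated molecules, by 3.7 kcal/mol. With another functional, in electronic energy in the gas phase, the change from B3LYP-D3(BJ)/def2-SVP to ωB97X-D/6-311+G(d,p)//B3LYP-D3(BJ)/def2-SVP raises the barrier, counted from the separated molecules, by 4.6 kcal/mol. Finally, in electronic energy in the gas phase, the change from B3LYP-D3(BJ)/def2-SVP to ωB97X-D/def2-TZVP//B3LYP-D3(BJ)/def2-SVP raises the barrier, counted from the separated molecules, by 5.9 kcal/mol.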